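Start with the groups around the reacting atoms in `CC(=O)Oc1ccc[c:2]([O:5][C:4](C)=[S:9])c1>>CC(=O)Oc1ccc[c:2]([S:9][C:4](C)=[O:5])c1`. C2 is a ring carbon, and one ring carbon away from it sits the ester group, joined to the ring through its oxygen. On C2 hangs O5, and O5 is joined to C4, which bears a methyl group and a double bond to S9. The step drawn here, read from left to right, is a 1,3 shift of an aryl group from oxygen to sulfur in O-aryl thiono compounds.

What has to change at C2? You can read that straight off the drawing: C2-S9 forms and C2-O5 breaks. What about C4? There, O5-C4 gains double-bond character and C4-S9 drops to a single bond. That leaves you with some open questions. How far from oxygen and sulfur does the ring carbon stand at the saddle point? How far has each bond come by then? Does charge move between the two atoms in play? And how high is the climb?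

Take the distances. The calculation starts you with a C2-O5 distance of 1.39 Å at the reactant end of the path and ends you with a C2-S9 distance of 1.78 Å at the product end of the path. And in between? The optimised structure has C2-S9 at 2.29 Å and C2-O5 at 1.87 Å at the transition state.

Now to the progress of these bonds, and a word on terms: by bond order is meant the Wiberg bond order in the IAO basis, by charge the IAO charge, at B3LYP-D3(BJ)/def2-SVP. The bond to sulfur stands at a C2-S9 bond order of 0.54 at the transition state, and the bond to oxygen at a C2-O5 bond order of 0.43. Around C4 you find an O5-C4 bond order of 1.49 and a C4-S9 bond order of 1.38. Which of the two bonds at C2 has come further? C2-S9 has made 53% of its change in bond order, and C2-O5 has made 55% of its change in bond order. C2-O5 and C2-S9 are about equally far along at the transition state. Where does that put the structure on the path? The saddle point is central, and the path has a single stage.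

What about the charge? For S9 the calculation has -0.14 e on S9 at the reactant end of the path and -0.04 e on S9 at the transition state. For O5 you read -0.28 e on O5 at the reactant end of the path and -0.35 e on O5 at the transition state.

Now you need energies. Energies are given in free energy (harmonic, 1 atm) at M06-2X/def2-TZVP//B3LYP-D3(BJ)/def2-SVP in the gas phase and a barrier is counted from the minimum at the reactant end of the path, unless something else is named. How high is the climb? The calculation puts it at a barrier of 44.6 kcal/mol above the minimum at the reactant end of the path, in free energy (harmonic, 1 atm) at M06-2X/def2-TZVP//B3LYP-D3(BJ)/def2-SVP in the gas phase. And where does the step end? It closes with a -11.2 kcal/mol reaction energy between the minima at the two ends of the path, in free energy (harmonic, 1 atm) at M06-2X/def2-TZVP//B3LYP-D3(BJ)/def2-SVP in the gas phase.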